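Take one dipole and five alkenes that differ in a single group: what changes from member to member along with the barrier? Start with the drawing, as you would at the board. Here is the reaction for the difluoromethyl member: `C=C/[CH:5]=[N+:6](/C)[O-:7].C[C:8](C)=[CH:4]C(F)F>>C=C[C@H:5]1[N:6](C)[O:7][C@@H:4](C(F)F)[C:8]1(C)C`. The dipole, `C=C/[CH:5]=[N+:6](/C)[O-:7]`, is the same in all five. You see a vinyl group and a hydrogen on C5, and a methyl group and O7 on N6. The alkene carries two methyl groups on C8, and on C4 a hydrogen and the group that varies.

What has to happen? C5-C8 forms and O7-C4 forms. C5-N6 drops to a single bond, and C8-C4 drops to a single bond. The atoms C5, N6, O7, C4 and C8 close into a ring of five atoms. Notice where the varied group stands: directly on C4, a reacting atom, and in the product on the ring carbon next to O7.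

Now look at the partners one at a time. What is bonded to C4? In `C[C:8](C)=[CH:4]C(F)F`, the difluoromethyl member, that carbon bears two fluorines and a hydrogen. In `C[C:8](C)=[CH:4]C(F)(F)F`, the trifluoromethyl member, it bears three fluorines. In `C[C:8](C)=[CH:4]CC#N`, the cyanomethyl member, a methylene carbon stands between C4 and the cyano group. In `C[C:8](C)=[CH:4]C(=O)C(F)(F)F`, the trifluoroacetyl member, the atom on C4 is a carbonyl carbon, and the fluorines sit on the next carbon out. In `C[C:8](C)=[CH:4][N+](=O)[O-]`, the nitro member, the atom on C4 is a nitrogen.

You can sort these into two groups as drawn. The trifluoroacetyl and nitro groups put an atom with a double bond to oxygen directly on C4. The difluoromethyl, trifluoromethyl and cyanomethyl groups put a carbon with four single bonds there.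

How high is the climb? What follows is electronic energy at ωB97M-V/def2-TZVP on geometries from B3LYP-D3(BJ)/def2-SVP in the gas phase, with each barrier counted from the separated molecules, wherever nothing else is named. Each member's transition state is the exo one; the endo paths are not compared here. Take the cyanomethyl and trifluoromethyl members side by side: the barrier in electronic energy above the separated molecules at ωB97M-V/def2-TZVP//B3LYP-D3(BJ)/def2-SVP in the gas phase for the cyanomethyl member, 17.4 kcal/mol, is lower than that for the trifluoromethyl member, 19.3 kcal/mol. Set the difluoromethyl member beside the trifluoroacetyl member, and the barrier in electronic energy above the separated molecules at ωB97M-V/def2-TZVP//B3LYP-D3(BJ)/def2-SVP in the gas phase for the difluoromethyl member, 18.4 kcal/mol, and that for the trifluoroacetyl member, 18.8 kcal/mol, are about the same. That leaves the nitro member, with a barrier for the nitro member of 18.8 kcal/mol in electronic energy above the separated molecules at ωB97M-V/def2-TZVP//B3LYP-D3(BJ)/def2-SVP in the gas phase. For all of them, the calculation finds a range of 1.9 kcal/mol between the lowest and the highest value of the barrier in electronic energy above the separated molecules at ωB97M-V/def2-TZVP//B3LYP-D3(BJ)/def2-SVP in the gas phase in the series.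

One further energy belongs beside the barriers: what does the step as a whole give? The trifluoroacetyl member has a reaction energy of -23.5 kcal/mol in electronic energy between the separate, relaxed molecules of the two sides at ωB97M-V/def2-TZVP//B3LYP-D3(BJ)/def2-SVP in the gas phase for the trifluoroacetyl member. The nitro member, from the same drawn group, has a reaction energy of -31.9 kcal/mol in electronic energy between the separate, relaxed molecules of the two sides at ωB97M-V/def2-TZVP//B3LYP-D3(BJ)/def2-SVP in the gas phase for the nitro member. Turning to the other group, the difluoromethyl member has a reaction energy of -30.3 kcal/mol in electronic energy between the separate, relaxed molecules of the two sides at ωB97M-V/def2-TZVP//B3LYP-D3(BJ)/def2-SVP in the gas phase for the difluoromethyl member. The trifluoromethyl member has a reaction energy of -27.9 kcal/mol in electronic energy between the separate, relaxed molecules of the two sides at ωB97M-V/def2-TZVP//B3LYP-D3(BJ)/def2-SVP in the gas phase for the trifluoromethyl member. The cyanomethyl member has a reaction energy of -31.2 kcal/mol in electronic energy between the separate, relaxed molecules of the two sides at ωB97M-V/def2-TZVP//B3LYP-D3(BJ)/def2-SVP in the gas phase for the cyanomethyl member.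

Now leave the energies and go to the transition state itself. The bond orders are of Wiberg's kind, in the IAO basis, at B3LYP-D3(BJ)/def2-SVP. Where does that point stand on the path? The transition state is central in all five members. And how evenly do the two new bonds change from member to member? In rising order of the synchronicity at the transition state: the trifluoroacetyl member, 0.73; the nitro member, 0.87; the cyanomethyl member, 0.98, and the trifluoromethyl member, 0.99, and the difluoromethyl member, 1.00, about the same.

Go back to your two drawn groups and take the trifluoroacetyl member. In the calculation, at the transition state of the trifluoroacetyl member, C5-C8 is further along than O7-C4. How far has each bond come? C5-C8 stands at 59% of its change in bond order at the transition state of the trifluoroacetyl member, and O7-C4 stands at 34% of its change in bond order. For the nitro member, C5-C8 stands at 51% of its change in bond order at the transition state of the nitro member, and O7-C4 stands at 39% of its change in bond order.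

What about the three members with four single bonds at the atom on C4? C5-C8 and O7-C4 are about equally far along at the transition state of the difluoromethyl member. At the transition state of the trifluoromethyl member, C5-C8 and O7-C4 are about equally far along, and O7-C4 and C5-C8 are about equally far along at the transition state of the cyanomethyl member.

One distance remains for you to read. How long is the forming bond between C5 and C8 at the transition state? The optimised structures have C5-C8 at 1.95 Å at the transition state of the trifluoroacetyl member and C5-C8 at 2.07 Å at the transition state of the nitro member. For the remaining members, they have C5-C8 at 2.17 Å at the transition state of the difluoromethyl member, C5-C8 at 2.16 Å at the transition state of the trifluoromethyl member and C5-C8 at 2.20 Å at the transition state of the cyanomethyl member.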